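`C/[N+:7]([CH2-:6])=[CH:5]/C.C[Se][CH:3]=[CH2:1]>>C[Se][C@@H:3]1[CH2:6][N:7](C)[C@@H:5](C)[CH2:1]1`

`C/[N+:7]([CH2-:6])=[CH:5]/C.CO[CH:3]=[CH2:1]>>CO[C@@H:3]1[CH2:6][N:7](C)[C@@H:5](C)[CH2:1]1`

Taken from left to right as drawn, the one reaction is a 1,3-dipolar cycloaddition of an azomethine ylide to an alkene and so is the other.

In the methylseleno member and the methoxy member alike, the left-hand side holds the same azomethine ylide, `C/[N+:7]([CH2-:6])=[CH:5]/C`, with a formal negative charge on the methylene end C6, a formal positive charge on N7, and a double bond between N7 and C5. Its partner is an alkene with a double bond between C1 and C3: `C[Se][CH:3]=[CH2:1]` in the methylseleno member, `CO[CH:3]=[CH2:1]` in the methoxy member. The right-hand side is one molecule with a ring of five atoms, `C[Se][C@@H:3]1[CH2:6][N:7](C)[C@@H:5](C)[CH2:1]1` or `CO[C@@H:3]1[CH2:6][N:7](C)[C@@H:5](C)[CH2:1]1`, and the formal charges are gone. The new bonds are C5-C1 and C6-C3. C5-N7 drops to a single bond, and C1-C3 drops to a single bond. The one group changed is the group on C3: methylseleno, bound through selenium, or methoxy, bound through oxygen. On each side it sits directly on C3, an atom whose bonds change.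

Structures are not part of the comparison: reactants and products are those optimised at B3LYP-D3(BJ)/def2-SVP for both levels; one definition serves both members: right-hand side less left-hand side, taken between the separate, relaxed molecules of the two sides; two reaction energies within 1.0 kcal/mol of each other are too close to call; otherwise the more negative one is named as the lower; gas phase and electronic energy are common to the four reaction energies. At B3LYP-D3(BJ)/def2-SVP the methylseleno member shows a reaction energy of -65.8 kcal/mol, the methoxy member one of -62.7 kcal/mol: the methylseleno member is lower in reaction energy by 3.1 kcal/mol. At B3LYP-D3(BJ)/def2-TZVP, -59.1 kcal/mol is computed as the reaction energy of the methylseleno member, -56.1 kcal/mol as that of the methoxy member; the two differ by 3.0 kcal/mol, with the methylseleno member the lower. Run the methoxy member's reaction forwards and the methylseleno member's backwards, on paper: the energy of that exchange is the methoxy member's reaction energy less the methylseleno member's. On going from B3LYP-D3(BJ)/def2-SVP to B3LYP-D3(BJ)/def2-TZVP the reaction energy of the methylseleno member shifts by +6.7 kcal/mol, the one of the methoxy member by +6.6 kcal/mol: the difference goes from +3.1 kcal/mol to +3.0 kcal/mol, a change of 0.1 kcal/mol. For this class the count runs over 381 pairs, which draw on 354 reactions: the median shift of a reaction energy is 6.7 kcal/mol in size, the median change of a difference 0.5 kcal/mol; eight in ten differences change by 1.1 kcal/mol or less; a lower member can be named at B3LYP-D3(BJ)/def2-SVP in 298 pairs: at B3LYP-D3(BJ)/def2-TZVP the same member is lower in 260, the other in none, and the call is too close in 38; this pair was itself counted. For a pair of the class that was not counted, estimate the difference at B3LYP-D3(BJ)/def2-TZVP by the one at B3LYP-D3(BJ)/def2-SVP; eight times out of ten the two lie within 1.1 kcal/mol; in 260 of the 298 ranked pairs the lower member stays the same; one reaction energy alone shifts by 6.7 kcal/mol in the median, at least double the 0.5 kcal/mol of a difference; the accuracy of either level is not what these counts test. Held against that rule, this pair's difference changes by 0.1 kcal/mol, within the rule's 1.1 kcal/mol; the methylseleno member stays the lower member, at B3LYP-D3(BJ)/def2-SVP and at B3LYP-D3(BJ)/def2-TZVP.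

How often such an estimate holds was counted on some computed cases of the class; for further cases it may hold less often.

The reaction energies are better taken from ωB97M-V/def2-TZVP, which on the same geometries gives -70.9 kcal/mol for the methylseleno member and -68.1 kcal/mol for the methoxy member.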